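`O=[N+]([O-])c1ccc(C[C:7]#[CH:5])cc1.C[S:9][OH:2]`

Two bonds have to be made, C5-H2 and C7-S9, and one has to be broken, O2-H2. The reaction as drawn is `O=[N+]([O-])c1ccc(C[C:7]#[CH:5])cc1.C[S:9][OH:2]>>C[S@:9]([C:7](Cc1ccc([N+](=O)[O-])cc1)=[CH2:5])=[O:2]`. As drawn, from left to right, this step is a syn addition of a sulfenic acid to an alkyne over five centres, giving the vinyl sulfoxide. On the left, C5 is the terminal carbon of the alkyne and carries one hydrogen of its own. C7, the inner alkyne carbon, bears a methylene group, and this group links it to a benzene ring with a nitro group in the para position. In the second reactant, S9 holds a methyl group and O2, and O2 holds H2. On the right, S9 has three partners: the methyl carbon, O2 and C7. C5 now carries two hydrogens, its own and the former H2, and the triple bond between C5 and C7 of the left side is drawn as a double bond, as is the former single bond between O2 and S9. The atoms taking part are C5, C7, S9, O2 and H2. H2 has to leave O2 and reach C5, and S9 has to reach C7. Three things are open: the height of the climb, the place of its top on the path, and the timing of O2-H2 and C5-H2.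

Energies are given in electronic energy at B3LYP-D3(BJ)/def2-SVP in the gas phase and a barrier is counted from the complex of the two partners, unless something else is named. Bond orders are Wiberg bond orders in the IAO basis. Attention goes to H2 and to the pair C7 and S9: once 1% of the stretch of the path in which the bonds change lies behind, the electronic energy at B3LYP-D3(BJ)/def2-SVP in the gas phase has come to 5.4 kcal/mol above the complex of the two partners; C5-H2 measures 1.90 Å (bond order 0.07), C7-S9 measures 2.83 Å (0.06), O2-H2 measures 0.98 Å (0.80). Where does the transition state lie? The transition state is reached at 52% of the stretch of the path in which the bonds change. Again H2, C7 and S9 are the atoms to watch: once 52% of the stretch of the path in which the bonds change lies behind, the electronic energy at B3LYP-D3(BJ)/def2-SVP in the gas phase has come to 15.6 kcal/mol above the complex of the two partners; C5-H2 measures 1.45 Å (bond order 0.36), C7-S9 measures 2.37 Å (0.39), O2-H2 measures 1.16 Å (0.52). How high is the barrier? The transition state presents a barrier of 15.6 kcal/mol at B3LYP-D3(BJ)/def2-SVP in the gas phase, in electronic energy, above the complex of the two partners. Beside it stands a barrier of 19.1 kcal/mol at ωB97M-V/def2-TZVP//B3LYP-D3(BJ)/def2-SVP in the gas phase, in electronic energy, above the complex of the two partners. How far have the three bonds come at the transition state? At the transition state the three forming and breaking bonds stand, on average, at 41% of their change in bond order; under 40% counts as early and over 60% as late, so it is central; the per cent of the stretch measures something else, the place on the way.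

Do O2-H2 and C5-H2 change in concert or one after the other? Along the path O2-H2 and C5-H2 change together. O2-H2 and C5-H2 are about equally far along at the transition state. Along the path the bonds change in one stage. How far along the stretch has C7-S9 come when it reaches the midpoint of its change? C7-S9 has made half of its change by 53% of the stretch of the path in which the bonds change. The same mark for C5-H2 and O2-H2? C5-H2 has made half of its change by 55% of that stretch, and O2-H2 has made half of its change by 54% of that stretch.

The point at 52% of the stretch of the path in which the bonds change is not the path's end: its energy stands 32.2 kcal/mol above the minimum at the product end of the path. The step has a reaction energy of -16.6 kcal/mol at B3LYP-D3(BJ)/def2-SVP in the gas phase, in electronic energy, between the minima at the two ends of the path.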